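The bonds to be made and broken can be read off `O=[C:7]=[CH:3]/[CH:5]=[C:8](/C(F)(F)F)[CH:9]=[CH2:2]>>O=[C:7]1[CH2:2][CH:9]=[C:8](C(F)(F)F)[CH:5]=[CH:3]1`. C7-C2 is the one bond drawn as new, and no bond is drawn as broken. The new bond joins the two ends of an open chain of six carbon atoms, so a ring of six carbon atoms closes. Along the chain, C7-C3 drops to a single bond, C5-C8 drops to a single bond and C9-C2 drops to a single bond. C3-C5 rises to a double bond, and C8-C9 rises to a double bond. C7 carries the oxygen on both sides, as a ketene carbon on the left and as a ring ketone carbon on the right. C2 is a methylene end on the left and a ring methylene on the right, and the trifluoromethyl group stands on C8 on both sides. As drawn, from left to right, this step is a six-electron ring closure of a dienylketene to a cyclohexa-2,4-dienone.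

The saddle point of this closure and the minima on both sides were optimised at B3LYP-D3(BJ)/def2-SVP. Every other level in this account is a single point on those geometries. The order taken here is M06-2X/6-31G(d), then M06-2X/def2-TZVP, which changes the basis set, then ωB97X-D/def2-TZVP, which keeps that basis set and changes the functional. What does each of these levels do to the barrier, and by how much? What height does the barrier then have at each one? And what of the reaction energy? For the numbers that follow, unless something else is named, an energy here is an electronic energy at B3LYP-D3(BJ)/def2-SVP in the gas phase, and a barrier is counted from the reactant at its lowest located minimum.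

Take the shifts in that order. For the first single point, going from B3LYP-D3(BJ)/def2-SVP to M06-2X/6-31G(d)//B3LYP-D3(BJ)/def2-SVP, in electronic energy in the gas phase, raises the barrier, counted from the reactant at its lowest located minimum, by 2.1 kcal/mol. With the basis set changed, going from B3LYP-D3(BJ)/def2-SVP to M06-2X/def2-TZVP//B3LYP-D3(BJ)/def2-SVP, in electronic energy in the gas phase, raises the barrier, counted from the reactant at its lowest located minimum, by 3.8 kcal/mol. The remaining level completes the set, and going from B3LYP-D3(BJ)/def2-SVP to ωB97X-D/def2-TZVP//B3LYP-D3(BJ)/def2-SVP, in electronic energy in the gas phase, raises the barrier, counted from the reactant at its lowest located minimum, by 3.2 kcal/mol.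

Now the heights of this one saddle point. The reference for those shifts is a barrier in electronic energy above the reactant at its lowest located minimum at B3LYP-D3(BJ)/def2-SVP in the gas phase that comes to 9.9 kcal/mol. The first single point gives a barrier in electronic energy above the reactant at its lowest located minimum at M06-2X/6-31G(d)//B3LYP-D3(BJ)/def2-SVP in the gas phase that comes to 12.0 kcal/mol. The second calculation yields a barrier in electronic energy above the reactant at its lowest located minimum at M06-2X/def2-TZVP//B3LYP-D3(BJ)/def2-SVP in the gas phase that comes to 13.7 kcal/mol. The third single point gives a barrier in electronic energy above the reactant at its lowest located minimum at ωB97X-D/def2-TZVP//B3LYP-D3(BJ)/def2-SVP in the gas phase that comes to 13.0 kcal/mol.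

The open chain and the closed ring can be set against each other in the same order of levels. For the closure of the ring, the optimisation level itself gives a reaction energy in electronic energy between the separate, relaxed molecules of the two sides at B3LYP-D3(BJ)/def2-SVP in the gas phase that comes to -24.9 kcal/mol. The first single point on the same pair of minima gives a reaction energy in electronic energy between the separate, relaxed molecules of the two sides at M06-2X/6-31G(d)//B3LYP-D3(BJ)/def2-SVP in the gas phase that comes to -27.5 kcal/mol. The second yields a reaction energy in electronic energy between the separate, relaxed molecules of the two sides at M06-2X/def2-TZVP//B3LYP-D3(BJ)/def2-SVP in the gas phase that comes to -23.8 kcal/mol. The third calculation gives a reaction energy in electronic energy between the separate, relaxed molecules of the two sides at ωB97X-D/def2-TZVP//B3LYP-D3(BJ)/def2-SVP in the gas phase that comes to -26.2 kcal/mol.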